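First reaction: `C=C(C)[N:9]([C:7](=C)[OH:12])[NH2:3]>>[H]/[N:3]=[N+:9](\C(=C)C)[C-:7]=C.[OH2:12]`. Second reaction: `O=C1NC[C@@H]2[N:2]1[CH2:10]2>>O=C1NC[C@@H]2[NH+:2]1[CH-:10]2`. They share no molecule; I just want both in view before going through them one at a time.

Start with the first reaction. What goes in is a single open-chain molecule, `C=C(C)[N:9]([C:7](=C)[OH:12])[NH2:3]`, a hydrazine with everything hung on one nitrogen. N9 carries three groups: the amino nitrogen N3, an isopropenyl group, and the carbon C7. C7 is one end of a carbon-carbon double bond whose other end is a terminal methylene, and it also bears the hydroxyl oxygen O12; that part of the molecule is an enol. N3 has two hydrogens, and H3 is the one that moves. Reading across the arrow: N3-H3 breaks, C7-O12 breaks, and O12-H3 forms. O12 keeps its own hydrogen and takes H3; it leaves as water, `[OH2:12]`. What stays is `[H]/[N:3]=[N+:9](\C(=C)C)[C-:7]=C`. There N9-N3 rises to a double bond, N9 is drawn with a formal positive charge and C7 with a formal negative one, and C7 still holds its double bond to the methylene. N3 is left with one hydrogen. The isopropenyl group comes through untouched. At the saddle point the reacting atoms H3, N3, N9, C7 and O12 form a ring of five atoms. Next come the barriers.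

Each barrier is counted from the minimum at the reactant end of the path; all stand at ωB97M-V/def2-TZVP on geometries from B3LYP-D3(BJ)/def2-SVP in the gas phase. Zero-point and thermal terms come from a frequency calculation at B3LYP-D3(BJ)/def2-SVP, at 298.15 K. The barrier of the first reaction, kind by kind, in kcal/mol: 68.5 (electronic energy), 64.0 (with zero-point energy), 63.8 (enthalpy), 64.4 (free energy, harmonic, 1 atm), 64.2 (free energy, low modes after Grimme, 1 M).

On to the second reaction. What goes in is `O=C1NC[C@@H]2[N:2]1[CH2:10]2`, again one molecule, but a bicyclic one. A five-membered cyclic urea shares one edge with a three-membered ring made of one nitrogen and two carbons. The shared edge runs from the nitrogen N2 to the stereocentre carbon. N2 is bonded to the carbonyl carbon, to the stereocentre carbon and to C10, and has no hydrogen at the start. C10 is the methylene of the three-membered ring and holds H10 plus one other hydrogen. The other urea nitrogen keeps its hydrogen throughout and takes no part. The change itself: C10-H10 breaks and N2-H10 forms; H10 goes from a carbon to the nitrogen directly bonded to it. Every bond between heavy atoms stays as drawn, and both rings are there in `O=C1NC[C@@H]2[NH+:2]1[CH-:10]2`. New at the end: N2 has four bonds and a formal positive charge, C10 has one hydrogen and a formal negative charge. Nothing leaves the molecule. Next comes the hydrogen shift in the bicyclic urea.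

For the second reaction, in kcal/mol: 67.0 in electronic energy, 63.5 with zero-point energy, 63.6 as an enthalpy, 63.5 as a free energy (harmonic, 1 atm), 63.5 as a free energy (low modes after Grimme, 1 M). A move of the standard state from 1 atm to 1 M changes neither free-energy barrier: one species goes in and one saddle point comes out in each reaction. What is left of the last step once the standard state is set aside, -0.2 in the first reaction and 0.0 kcal/mol in the second, is the low modes' treatment after Grimme.

Now side by side, from the drawings alone. Alike: each reactant is one neutral molecule drawn with no formal charges, and each reaction ends with a positive nitrogen directly bonded to a negative carbon. In each, one hydrogen lets go of one atom and ends on another. Each molecule has two nitrogens, though they are bonded to each other in the hydrazine and kept apart by the carbonyl carbon in the urea. Different: the hydrogen starts on nitrogen and ends on oxygen in the first reaction, and starts on carbon and ends on nitrogen in the second. In the first reaction the two atoms it travels between are separated by two other atoms; in the second they are neighbours. The first reaction also breaks a carbon-oxygen bond and turns a nitrogen-nitrogen single bond into a double bond; the second changes nothing among its heavy atoms as drawn. The first reactant is an open chain with two carbon-carbon double bonds; the second is two fused rings with a carbonyl group.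

Sorting the water-shedding reaction and the ring hydrogen shift by what goes in and what comes out, the first reaction's one reactant molecule ends as two molecules, the second reaction's stays one; in both a hydrogen is among the atoms whose bonds form or break. Setting the hydrazine enol against the bicyclic urea, counted as the first reaction's barrier less the second's, the gap is +1.5 kcal/mol in electronic energy and +0.7 kcal/mol in free energy (low modes after Grimme, 1 M): it has moved by no more than 1.0 kcal/mol. For the hydrazine enol and the carbon-to-nitrogen shift in turn, adding zero-point energy moves the first reaction's barrier by -4.5 and the second reaction's by -3.5 kcal/mol: the first reaction's step is the lower by 1.0 kcal/mol. Each reaction has one bond to hydrogen that breaks, and the calculation finds that above 2,500 cm-1 the first reaction has ten modes in the reactant and nine at the saddle point, the second six and five; in both the first count equals the number of bonds to hydrogen atoms. Split by frequency for the enol and the urea, of the two zero-point steps the modes above 2,500 cm-1 give -5.2 in the first reaction and -4.7 kcal/mol in the second, about the same; all other modes together give +0.7 and +1.2 kcal/mol. As for the reaction that sheds water, the zero-point step is the lower for the reaction whose molecule ends as more, as in 65 of 100 pairs of this kind. Where does the hydrazine enol stand among its relatives? The first reaction's zero-point step, -4.5 kcal/mol, lies between the first and the last tenth of the 189 reactions in which one molecule ends as more, where a hydrogen goes from nitrogen to oxygen: median -4.0, first and last tenth -5.1 and -2.9 kcal/mol. For the bicyclic urea and its relatives, among the 429 reactions in which one molecule stays one, where a hydrogen goes from carbon to nitrogen, the zero-point step has a median of -3.7 and its first and last tenth at -4.4 and -3.1 kcal/mol: the second reaction's, -3.5 kcal/mol, lies between these two tenths.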